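Bonds to make and break in `C[C:5]#[N+:8][CH-:6]/[C:7](C(F)F)=[N:2]/C>>C[c:5]1[n:8][cH:6][c:7](C(F)F)[n:2]1C`: C5-N2 forms, and the drawing marks no bond as broken outright. The step drawn here, read from left to right, is a ring closure of a C-imidoyl nitrile ylide to an imidazole. The reactant is an open chain with two formal charges. C5 bears a methyl group and is triple-bonded to N8, which carries the formal plus charge. N8 is bonded to C6, a carbon with one hydrogen and the formal minus charge. C6 is bonded to C7, and C7 bears the difluoromethyl group and is double-bonded to N2. N2 bears the second methyl group. Note for later: the atoms that join are C5 and N2, the nitrogen end of the imine unit and the methyl-bearing carbon of the triple bond. The product is a five-membered ring of C5, N8, C6, C7 and N2, with no formal charges. In the alternating-bond drawing of that ring, C5-N8 drops to a double bond, C6-C7 rises to a double bond and C7-N2 drops to a single bond. A solvent model enters by single points alone, on the geometries optimised in the gas phase; each barrier stands above the reactant at its lowest located minimum; barriers are told in electronic energy, at B3LYP-D3(BJ)/def2-SVP. This step's barrier is 1.5 kcal/mol in the gas phase and 2.0 kcal/mol in a conductor-like polarizable continuum model of toluene, and the shift is +0.5 kcal/mol. Among the steps counted for the class, 64 in all, the shifts centre on a median of +0.5 kcal/mol, with eight of ten inside +0.2 kcal/mol to +0.8 kcal/mol; this step belongs to those counted and lies within that span. As for a further step of this class, the class's rule gives that step's barrier in the conductor-like model of toluene as the one in the gas phase plus 0.5 kcal/mol, in most cases within 0.3 kcal/mol, the span's greatest distance from the median; that margin is on the change of medium alone; more than half of the median shift is margin here (0.3 kcal/mol of 0.5 kcal/mol): the direction carries to a further step, the size much less so. For the step at hand, 1.5 kcal/mol plus 0.5 kcal/mol gives 2.0 kcal/mol, the very value computed in the conductor-like model of toluene, to the tenth; without the 0.5 kcal/mol of the rule the gap is 0.5 kcal/mol.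

How often such an estimate holds was counted on some computed cases of the class; for further cases it may hold less often.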